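On this four-membered ring a methoxy group sits on one carbon, a para-bromophenyl group sits on the carbon diagonally across from it, and the ring nitrogen stands opposite the methylene: `CO[C:6]1=[N:5][C@@H:7](c2ccc(Br)cc2)[CH2:3]1>>CO[C:6](/[N:5]=[CH:7]\c1ccc(Br)cc1)=[CH2:3]`.

The step drawn here, read from left to right, is a four-electron ring opening of a 1-azetine.

Reading round the ring of the starting material, the atoms run C6, N5, C7, C3, and C3 closes back onto C6. C6 carries the methoxy group through its oxygen and has a double bond to N5. N5 carries no substituent of its own. C7 carries the aryl group and one hydrogen, and it is the one stereocentre in the molecule. C3 is a plain methylene with two hydrogens, bonded to both C6 and C7. The bromine stays on the aryl ring throughout, and the methoxy group keeps its place on C6.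

Four bonds change, and all four are ring bonds. C3-C7, the ring bond opposite the carbon-nitrogen double bond, breaks. C3-C6 rises to a double bond. N5-C7 rises to a double bond. C6-N5 drops to a single bond. No hydrogen changes its atom, and no atom enters or leaves, so both sides of the arrow have the same formula.

What is new in `[CH2:3]=[C:6](/[N:5]=[CH:7]\c1ccc(Br)cc1)OC` is an open chain with two double bonds, one on each side of the single bond from C6 to N5. C3 is now a terminal methylene, and C7 is now a flat imine carbon, with its hydrogen and aryl group, that is no longer a stereocentre.

Both barriers count from the reactant at its lowest located minimum, at B3LYP-D3(BJ)/def2-SVP in the gas phase, with geometries and harmonic frequencies of that level; in this class one molecule passes through the saddle point.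

Zero-point energy is what a molecule's vibrations keep at absolute zero; a barrier takes in its change from starting point to saddle point.

In electronic energy 36.6 kcal/mol, with zero-point energy 34.6 kcal/mol: this reaction's correction comes to -2.0 kcal/mol.

329 reactions counted for the class: a median correction of -1.8 kcal/mol, four in five between -2.1 kcal/mol and -1.5 kcal/mol.

Among these reactions a correction of -1.8 kcal/mol brought the electronic barrier to the one with zero-point energy, within a margin of 0.3 kcal/mol, in at least four cases in five.

Here: 36.6 kcal/mol less 1.8 kcal/mol leaves 34.8 kcal/mol, against 34.6 kcal/mol computed: 0.2 kcal/mol apart, inside the margin.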